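`C=C/[CH:9]=[CH:7]\[CH:1]=[CH:6]/[CH2:8]C(F)(F)F>>C=C[CH2:9]/[CH:7]=[CH:1]\[CH:6]=[CH:8]\C(F)(F)F`

`C=C/[CH:9]=[CH:7]\[CH:1]=[CH:6]/[CH2:8]c1cccc([N+](=O)[O-])c1>>C=C[CH2:9]/[CH:7]=[CH:1]\[CH:6]=[CH:8]\c1cccc([N+](=O)[O-])c1`

As drawn, from left to right, either reaction is a [1,5]-sigmatropic hydrogen shift.

Same in the trifluoromethyl member and the 3-nitrophenyl member: an open chain of seven carbons, a conjugated triene. It starts at an unlabelled vinyl end joined to C9. C9 is double-bonded to C7, C7 single-bonded to C1, C1 double-bonded to C6, and C6 single-bonded to C8. C8 is the one saturated carbon of the chain, a methylene carrying H8, a second hydrogen and a substituent.

H8 is the atom that changes carbons: H8-C9 forms and H8-C8 breaks. Its two ends are the terminal atoms of the five-carbon stretch C8, C6, C1, C7, C9. Along that stretch the double bonds change places: C8-C6 rises to a double bond, C1-C7 rises to a double bond, C6-C1 drops to a single bond, and C7-C9 drops to a single bond. The vinyl end keeps its own double bond.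

The one changed group is the substituent on C8. The trifluoromethyl member has a trifluoromethyl group there, joined through its carbon. The 3-nitrophenyl member has a benzene ring there, joined through a ring carbon, with the nitro group two ring bonds away from that carbon. Either way the group stands directly on a reacting atom, the carbon that gives up H8.

Each product has C9 as a methylene carrying the former H8, with the vinyl unit on one side and the diene C7, C1, C6, C8 on the other. The substituent now stands on C8, an alkene carbon at the end of that diene.

Electronic energy and the level B3LYP-D3(BJ)/def2-SVP apply to every barrier here; one set of geometries, from the gas phase, serves both media; which barrier is the lower is said only for gaps over 1.0 kcal/mol; the zero of both barriers is the reactant at its lowest located minimum.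

The barriers in the gas phase are 40.3 kcal/mol for the trifluoromethyl member and 36.0 kcal/mol for the 3-nitrophenyl member: the two lie 4.3 kcal/mol apart, and the 3-nitrophenyl member has the lower barrier.

The trifluoromethyl member's barrier stands at 41.5 kcal/mol and the 3-nitrophenyl member's at 36.9 kcal/mol in a conductor-like polarizable continuum model of acetonitrile: the two lie 4.6 kcal/mol apart, and the 3-nitrophenyl member has the lower barrier.

With the change of medium the trifluoromethyl member's barrier moves by +1.2 kcal/mol and the 3-nitrophenyl member's by +0.9 kcal/mol; taken as the 3-nitrophenyl member's barrier less the trifluoromethyl member's, the gap is -4.3 kcal/mol in the gas phase and -4.6 kcal/mol in the conductor-like model of acetonitrile, a move of 0.3 kcal/mol.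

Taking the counted pairs of the class together, 155 pairs of 114 reactions, a gap moves by 0.2 kcal/mol in the median where a barrier moves by 0.4 kcal/mol (sizes alone), and by 0.6 kcal/mol or less in eight pairs of ten; 61 of the pairs have a gap that is called in the gas phase: in the conductor-like model of acetonitrile the order is kept in 56 of these, turned round in none and too close to call in 5; this pair is among those counted.

For a further pair of this class, what the gap is in the gas phase serves as the estimate in the conductor-like model of acetonitrile, and eight of ten stay within 0.6 kcal/mol of that; a single barrier is another matter: its median move, 0.4 kcal/mol, is at least twice the gap's, 0.2 kcal/mol; these numbers are on the change of medium alone, not on how true the continuum model is.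

With 0.3 kcal/mol, the move of this pair's gap lies within the allowance of 0.6 kcal/mol; the order of the two holds, with the 3-nitrophenyl member the lower in the gas phase as in the conductor-like model of acetonitrile.

How often such an estimate holds was counted on some computed cases of the class; for further cases it may hold less often.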